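Of the two new bonds in this step, which one moves first? Let us put the reaction on the board: `CCC(=O)/[C:5](C)=[S+:2]/[O-:7].CS[CH:4]=[CH2:3]>>CCC(=O)[C@:5]1(C)[S:2][O:7][C@@H:4](SC)[CH2:3]1`. As drawn, from left to right, this step is a 1,3-dipolar cycloaddition of a sulfine (a thiocarbonyl oxide) to an alkene. This sulfine has two forms, and this step starts from the one with the larger group on carbon across from the oxygen; its barrier and reaction energy count from that form alone. Partner A is `CCC(=O)/[C:5](C)=[S+:2]/[O-:7]`, which bears S2, C5 and O7, and partner B is `[CH2:3]=[CH:4]SC`, which bears C3 and C4.

Reading the drawing, we see that C5 carries a methyl group and a carbonyl group that bears an ethyl group, S2 carries the formal positive charge and O7 the formal negative charge. On partner B, C4 carries the methylthio group and C3 is a methylene end. Two bonds form: C3 joins C5, and C4 joins O7, so a ring of five atoms closes that holds C5, S2, O7, C4 and C3. C5-S2 drops to a single bond, and C3-C4 drops to a single bond. Now we have open questions. Does the methylene end reach C5 in the same stretch as O7 reaches C4? Where between the two ends of the path does the saddle point lie? Which partner gives electrons, and what does bending each one into shape cost?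

Let us go to the saddle point, where we find 2.07 Å for C5-C3 and 2.38 Å for O7-C4 at the transition state. To say how far each bond has come, we turn to bond orders: the charges are IAO charges and the bond orders are of Wiberg's kind, in the IAO basis, at B3LYP-D3(BJ)/def2-SVP. The bond order of C5-C3 at the transition state, 0.47, is larger than that of O7-C4, 0.25. In terms of progress, C5-C3 has covered 48% of the way to its product bond order at the transition state, and O7-C4 has covered 26% of the way to its product bond order. That brings us back to our opening question: along the path C5-C3 changes before O7-C4. The bonds of the old frame stand at C5-S2 with a bond order of 1.17 at the transition state, C3-C4 with a bond order of 1.43 and S2-O7 with a bond order of 1.12. As for the position on the path, the saddle point is early, and the path has a single stage.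

Now the electrons. Partner B has given up 0.23 e of charge at the transition state. Next come the energies, and we fix the ground rules: unless something else is named, barriers are counted from the complex of the two partners and given in electronic energy with zero-point energy, in the gas phase, at ωB97M-V/def2-TZVP//B3LYP-D3(BJ)/def2-SVP. The path computed for this step runs through the exo saddle point. The frontier orbitals give one comparison: the gap from the HOMO of partner A to the LUMO of partner B at B3LYP-D3(BJ)/def2-SVP, 7.3 eV, is larger than the gap from the HOMO of partner B to the LUMO of partner A at B3LYP-D3(BJ)/def2-SVP, 2.7 eV. Bending each partner costs energy: the electronic distortion energy of partner B at B3LYP-D3(BJ)/def2-SVP in the gas phase, 7.7 kcal/mol, is smaller than that of partner A, 20.4 kcal/mol. Against that bill stands an electronic interaction energy of -21.0 kcal/mol between the two distorted partners at the transition state at B3LYP-D3(BJ)/def2-SVP in the gas phase.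

How high, then, is the climb? The calculation gives a 24.8 kcal/mol barrier at ωB97M-V/def2-TZVP//B3LYP-D3(BJ)/def2-SVP in the gas phase, in electronic energy with zero-point energy, above the complex of the two partners. And where does the step end? It ends with a reaction energy of -24.4 kcal/mol at ωB97M-V/def2-TZVP//B3LYP-D3(BJ)/def2-SVP in the gas phase, in electronic energy with zero-point energy, between the minima at the two ends of the path.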